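The bonds to be made and broken stand in the reaction as drawn, `O=[N+]([O-])c1ccc(N2[CH2:6][CH:9]=[CH:2][CH2:7]2)cc1>>O=[N+]([O-])c1ccc(-n2[cH:6][cH:9][cH:2][cH:7]2)cc1.[H][H]`: H6-H7 forms, while H6-C6 and C7-H7 break. As drawn, from left to right, this step is a loss of dihydrogen from a five-membered ring (a 1,4-elimination across the ring).

What is the reactant? `O=[N+]([O-])c1ccc(N2CC=CC2)cc1` has a five-membered ring of one nitrogen and four carbons, and that nitrogen bears a para-nitrophenyl group.

Where do the departing hydrogens sit? C6 and C7 are the two ring carbons bonded to the nitrogen. Each is a methylene carbon with two hydrogens, H6 being one of the pair on C6 and H7 one of the pair on C7. Between them lie C9 and C2, joined by the ring's double bond, and each of these bears one hydrogen.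

What becomes of the ring's carbon bonds? C6-C9 rises to a double bond, C2-C7 rises to a double bond, and C9-C2 drops to a single bond.

What comes out? The products are dihydrogen, `[H][H]`, and `O=[N+]([O-])c1ccc(-n2[cH:6][cH:9][cH:2][cH:7]2)cc1`, a pyrrole in which C6 and C7 each bear one hydrogen.

Counted from the reactant at its lowest located minimum: electronic energies, gas phase, geometries from B3LYP-D3(BJ)/def2-SVP throughout. At M06-2X/def2-TZVP this step's barrier is 60.0 kcal/mol, at ωB97M-V/def2-TZVP 58.3 kcal/mol: a move by -1.7 kcal/mol. The moves of 266 steps computed alike in its class have the median -1.1 kcal/mol; eight of ten of those steps lie between -1.7 kcal/mol and -0.9 kcal/mol: this step lies at the lower edge of that span. What carries over to a next step computed alike is the barrier at M06-2X/def2-TZVP plus the class's median, with an allowance of 0.6 kcal/mol, as an estimate of the barrier at ωB97M-V/def2-TZVP: it held in eight of ten or more of these steps. With nothing added this step's barriers at M06-2X/def2-TZVP and at ωB97M-V/def2-TZVP lie 1.7 kcal/mol apart; the sum with the median is 58.9 kcal/mol, 0.6 kcal/mol the distance left: within the allowance. This step is one of the 266 steps counted.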